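Start with the aldehyde `c1cc(C[CH:8]=[O:6])ccn1`. Its reacting carbon C8 carries one hydrogen and a doubly bonded oxygen, O6, and its third neighbour is a methylene carbon. That methylene links C8 to a pyridine ring, at the ring carbon opposite the nitrogen. The ring itself holds none of the reacting atoms. The partner is butadiene, `[CH2:1]=[CH:4][CH:3]=[CH2:7]`, and its four carbons carry hydrogens alone: C1 and C7 are its two methylene ends, and C4 and C3 are the inner carbons, each with one hydrogen.

Which bonds have to change? The drawn reaction is `[CH2:1]=[CH:4][CH:3]=[CH2:7].c1cc(C[CH:8]=[O:6])ccn1>>c1cc(C[C@@H:8]2[CH2:1][CH:4]=[CH:3][CH2:7][O:6]2)ccn1`. C1-C8 forms and C7-O6 forms, and a ring closes through O6, C8, C1, C4, C3 and C7. In that ring C4-C3 rises to a double bond. C1-C4 drops to a single bond, C3-C7 drops to a single bond and C8-O6 drops to a single bond. The product is the six-membered ring `[CH:3]1=[CH:4][CH2:1][C@@H:8](Cc2ccncc2)[O:6][CH2:7]1`, with the pyridylmethyl group on C8, the ring carbon beside O6.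

Where, then, is the fork? It lies in no bond: both paths make C1-C8 and C7-O6, and both arrive at the same drawn product. They go by two names, exo and endo, and in each the reacting atoms form a ring of six atoms at the transition state.

The forecaster reasoned that the pyridylmethyl group would act as a plain alkyl arm. It reasoned that the saturated methylene would keep the pyridine ring out of conjugation with the carbonyl, so that the endo arrangement would gain no special orbital help. The forecaster thought that the endo geometry would push the methylene and the ring against the hydrogens on C4 and C3. It reasoned that the exo geometry would leave the substituent free in open space. The forecaster expected that the exo path would have the lower barrier.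

Unless something else is named, an energy here is an electronic energy at ωB97M-V/def2-TZVP on geometries from B3LYP-D3(BJ)/def2-SVP in the gas phase and a barrier is counted from the separated molecules. For the two saddle points, the blind forecast that the exo path would have the lower barrier does not hold: the barrier in electronic energy above the separated molecules at ωB97M-V/def2-TZVP//B3LYP-D3(BJ)/def2-SVP in the gas phase on the endo path, 23.7 kcal/mol, and that on the exo path, 24.4 kcal/mol, are about the same.

How wide is the gap itself? The barrier in electronic energy above the separated molecules at ωB97M-V/def2-TZVP//B3LYP-D3(BJ)/def2-SVP in the gas phase of the exo path and that of the endo path lie 0.7 kcal/mol apart, which counts as about the same. Set side by side, the endo path and the exo path lie too close to name a winner.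

What of the far end of each path, where the ring has been reached? The reaction energy in electronic energy between the separate, relaxed molecules of the two sides at ωB97M-V/def2-TZVP//B3LYP-D3(BJ)/def2-SVP in the gas phase on the endo path, -29.3 kcal/mol, and that on the exo path, -29.0 kcal/mol, are about the same.

Next come the transition states. The bond orders are of Wiberg's kind, in the IAO basis and the charges are IAO charges, at B3LYP-D3(BJ)/def2-SVP. On position along the path, the transition state is central in both paths. The forming bonds C1-C8 and C7-O6 join four atoms, C1, C7, C8 and O6, and those bonds and atoms are the next thing to compare. In the two saddle points, the two paths are about the same in the mean share of their change in bond order that the two forming bonds have made, the charge on C1, the charge on C7, the charge on C8, the charge on O6 and the synchronicity, all at the transition state.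

One further pair of numbers comes from the geometry calculations themselves. The barrier in electronic energy above the separated molecules at B3LYP-D3(BJ)/def2-SVP in the gas phase on the endo path, 17.4 kcal/mol, is lower than that on the exo path, 18.5 kcal/mol.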